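The bonds to be made and broken can be read from `COB(OC)[C@@H]1[C@@H](C)[C@H:2]2[CH:3]=[CH:9][C@@H:6]1[C:7](=O)[O:5]2>>O=[C:7]=[O:5].COB(OC)[C@@H]1[C@@H](C)[CH:2]=[CH:3][CH:9]=[CH:6]1`: C6-C7 and C2-O5 break.

As drawn, from left to right, this step is a retro-Diels-Alder loss of carbon dioxide from the bicyclic adduct of a 2-pyrone and an alkene.

What is the reactant? It is a bicycle with C2 and C6 as its bridgeheads, each bearing one hydrogen. Three bridges of two atoms each span them: C3 and C9, joined by a double bond; C7 and O5, a cyclic ester link in which C7 also carries a carbonyl oxygen; and two saturated carbons.

What sits next to the reacting atoms? C2 is bonded to O5, to C3 and to the saturated carbon that carries a methyl group. C6 is bonded to C7, to C9 and to the saturated carbon that carries a dimethoxyboryl group, and these two saturated carbons are bonded to each other.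

Does the step join atoms that were apart? It does not: the other changes are changes of order between atoms already bonded.

What becomes of C7 and O5? They leave as carbon dioxide, `O=[C:7]=[O:5]`, and O5-C7 rises to a double bond beside the carbonyl group of C7.

What stays behind? The six-membered carbon ring of `COB(OC)[C@H]1[CH:6]=[CH:9][CH:3]=[CH:2][C@@H]1C` remains. C3-C2 rises to a double bond, C6-C9 rises to a double bond, and C9-C3 drops to a single bond.

The barriers told here are electronic energies, all at B3LYP-D3(BJ)/def2-SVP; as its zero a barrier has the reactant at its lowest located minimum; nothing was optimised in a solvent model: the gas-phase geometries are kept, and the energy in such a model is computed on them as they are.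

The barrier of this step is 31.2 kcal/mol in the gas phase, 30.1 kcal/mol in a conductor-like polarizable continuum model of toluene, and the shift is -1.1 kcal/mol.

In the class as counted, 400 steps, the shift of the barrier has -0.9 kcal/mol as its median and -1.2 kcal/mol to -0.3 kcal/mol as the span of eight in ten; this step, itself counted, lies within that span.

With a further step of the class in view, take 0.9 kcal/mol off the value in the gas phase, and the result estimates that step's barrier in the conductor-like model of toluene, the margin being 0.6 kcal/mol, the span's greatest distance from the median; that margin is on the change of medium alone; more than half of the median shift is margin here (0.6 kcal/mol of 0.9 kcal/mol): the direction carries to a further step, the size much less so.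

Carried out on this step, the rule gives 31.2 kcal/mol less 0.9 kcal/mol, that is 30.3 kcal/mol, while the conductor-like model of toluene gives 30.1 kcal/mol; the gap, 0.2 kcal/mol, lies inside the margin; with nothing taken off the gap would be 1.1 kcal/mol.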